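Start with the structures as drawn, and ask which groups sit on or next to the reacting atoms: `O=[N+]([O-])c1cccc([N+:2]([CH-:5][CH:3]=[CH2:1])=[CH2:8])c1>>O=[N+]([O-])c1cccc([N:2]2[CH:5]=[CH:3][CH2:1][CH2:8]2)c1`. What do you find on the nitrogen, N2? It carries an aryl ring, and that ring has a nitro group in the meta position relative to N2. The same N2 stands between two carbons: C8, a methylene end joined to N2 by a double bond, and C5, a carbon with one hydrogen. N2 bears a formal plus charge, C5 a formal minus charge. Next to C5 sits C3, also with one hydrogen, and C3 is joined by a double bond to C1, a second methylene end. So the chain of reacting atoms runs C8, N2, C5, C3, C1. What sits on its two ends? On C8 and on C1 you find two hydrogens each, and no other substituent.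

The step drawn here, read from left to right, is a 1,5-electrocyclisation of a C-vinyl azomethine ylide.

What has to happen to the bonds? The two ends of the chain must meet: C8-C1 forms, and that is the one new bond in the step. Nothing breaks as drawn. Look instead at the bonds whose order changes. N2-C8 drops to a single bond. C3-C1 drops to a single bond. C5-C3 rises to a double bond.

Now read the product. It has a five-membered ring with one nitrogen in it. Walk round that ring from N2 and you pass C5, C3, C1 and C8, then arrive back at N2. C8 and C1 are now neighbouring methylene carbons. N2 and C5 carry no formal charge any more. And the aryl ring? It stays on N2, and its nitro group takes no part in the bond changes: none of its bonds stands among those that change.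

You have the two ends of the path, then, and one bond that is made between them. Between those ends lies the saddle point. How far has C8-C1 come when the path reaches it, and where does this step stand among others of its class?

At B3LYP-D3(BJ)/def2-SVP in the gas phase: electronic energies, counted from the minimum at the reactant end of the path; a bond's progress is the share made of its change in Wiberg bond order between the path's two ends. The step has a barrier of 8.2 kcal/mol and a reaction energy of -45.6 kcal/mol. The saddle point in numbers: C8-C1 2.51 Å (bond order 0.43). The forming bond has come 31% of its way at the saddle point; the 95 steps of its class computed alike show a median of 31%, eight of ten between 30% and 33%: this step lies at that median. Up to a reaction energy of -40.9 kcal/mol, their median, these steps make up the more downhill half, with saddle points at a median of 31%; the other half at 32%: within a point of each other: in this class the two halves do not part; this step is of the more downhill half. Three classes computed alike, in the order of their median reaction energies, each with that median and with the median of how far the bonds have come at its saddle points: this step's class, 95 steps: -40.9 kcal/mol, 31%; a four-electron ring opening of a 2H-oxete, 216 steps: -27.6 kcal/mol, 48%; a [2+2] cycloreversion of a 4-alkylidene beta-lactone to two ketenes, 53 steps: +24.5 kcal/mol, 57%. In this step's class the bonds have come within 2 points of the class's median in eight of ten or more of the steps: so much to allow for on a next step of the class.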